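In `[H]/[N:4]=[CH:3]/CO.N[CH2:9][NH2:7]>>OC[CH2:3][NH2:4].[H]/[N:7]=[CH:9]/N`, the bonds to make are C3-H9 and N4-H7, and the bonds to break are H9-C9 and H7-N7. A carbon-hydrogen bond forms, a hydrogen-nitrogen bond forms, a carbon-hydrogen bond breaks, a hydrogen-nitrogen bond breaks, a carbon-nitrogen single bond becomes a double bond and a carbon-nitrogen double bond becomes a single bond: this pattern the step shares with the other members of its class, steps that start from two molecules, all from a public data set, all recomputed alike. The sorting looks at the changing bonds and at which of them share an atom, at nothing beyond in the molecules; the members hold up to 9 non-hydrogen atoms.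

What are the two molecules? The imine `[H]/[N:4]=[CH:3]/CO` has C3 double-bonded to N4; N4 carries one hydrogen, and C3 carries one hydrogen and a hydroxymethyl group. The other molecule, `N[CH2:9][NH2:7]`, is methanediamine, with the methylene carbon C9 between two amino groups. H9 is one of the two hydrogens on C9, N7 is one of the two amino nitrogens, and H7 is one of the two hydrogens on N7.

Where do the two hydrogens go? H9 passes from C9 to C3, and H7 passes from N7 to N4, in the same step. At the saddle point the reacting atoms form a ring of six atoms: C3, N4, H7, N7, C9 and H9.

What becomes of the carbon-nitrogen bonds? C9-N7 rises to a double bond, and C3-N4 drops to a single bond.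

What is new in the products? The molecule `[NH2:4][CH2:3]CO` is ethanolamine, with two hydrogens now on C3 and two on N4. The molecule `[H]/[N:7]=[CH:9]/N` is formamidine, with one hydrogen left on C9 and one on N7.

Geometries from B3LYP-D3(BJ)/def2-SVP; on them electronic energies in the gas phase, barriers from the separated molecules. At M06-2X/def2-TZVP this step's barrier is 34.1 kcal/mol, at ωB97M-V/def2-TZVP 35.5 kcal/mol: a move by +1.4 kcal/mol. In its class, 33 steps computed alike, the same change comes to +0.9 kcal/mol in the median and to between -0.1 kcal/mol and +1.4 kcal/mol in eight of ten: this step lies at the upper edge of that span. Here the allowance outweighs the class's median move, +0.9 kcal/mol; take the barrier at M06-2X/def2-TZVP of a next step computed alike and add the median of its class; the barrier at ωB97M-V/def2-TZVP should lie within 1.0 kcal/mol of that: in the class itself that held for eight of ten or more of the steps. This step itself: 34.1 kcal/mol at M06-2X/def2-TZVP against 35.5 kcal/mol at ωB97M-V/def2-TZVP, 1.4 kcal/mol apart; with the median added 35.0 kcal/mol, 0.5 kcal/mol apart: within the allowance. This step belongs to the 33 steps counted.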